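`C/[CH:8]=[C:5](N)/[C:3](N)=[CH:2]/N`

A: Four carbons make up the ring in which the bonds change at the saddle point: C2, C3, C5 and C8. The open chain is `C/[CH:8]=[C:5](N)/[C:3](N)=[CH:2]/N`, with C2 and C8 as its two ends.
B: Which groups sit on those four atoms?
A: C2, C3 and C5 each carry an amino group, and C8 carries a methyl group. C3 and C5 are joined to each other in the middle of the chain.
B: And which bonds must change to reach `C[CH:8]1[CH:2](N)[C:3](N)=[C:5]1N`?
A: C2-C8 forms, and that closes the carbon ring of the product. C3-C2 drops to a single bond. C5-C8 drops to a single bond as well. C3-C5 rises to a double bond. That makes four bonds in one step.
B: Then the questions are plain. How high is the climb from the open chain to the saddle point? How much does that figure move when the functional and the basis set are exchanged? Before any figure, say how you count.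
A: The convention is this: unless something else is named, an energy here is an electronic energy at B3LYP-D3(BJ)/def2-SVP in the gas phase, and a barrier is counted from the minimum at the reactant end of the path. The saddle point and the minima on both sides of it were optimised there, and every other level is a single point on those geometries.
B: Start with the geometry's own level, then.
A: For the ring closure the calculation gives a barrier of 32.2 kcal/mol in electronic energy above the minimum at the reactant end of the path at B3LYP-D3(BJ)/def2-SVP in the gas phase.
B: And the energy between the two ends of the path?
A: There the calculation gives a reaction energy of 11.3 kcal/mol in electronic energy between the minima at the two ends of the path at B3LYP-D3(BJ)/def2-SVP in the gas phase.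
B: Now the next functional, with its own basis set.
A: From that single-point calculation comes a barrier of 34.2 kcal/mol in electronic energy above the minimum at the reactant end of the path at M06-2X/def2-TZVP//B3LYP-D3(BJ)/def2-SVP in the gas phase. As for the shift, going from B3LYP-D3(BJ)/def2-SVP to M06-2X/def2-TZVP//B3LYP-D3(BJ)/def2-SVP, in electronic energy in the gas phase, raises the barrier, counted from the minimum at the reactant end of the path, by 2.0 kcal/mol. For the two ends the calculation gives a reaction energy of 9.4 kcal/mol in electronic energy between the minima at the two ends of the path at M06-2X/def2-TZVP//B3LYP-D3(BJ)/def2-SVP in the gas phase.
B: And the third functional?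
A: For the saddle point the calculation gives a barrier of 33.0 kcal/mol in electronic energy above the minimum at the reactant end of the path at ωB97M-V/def2-TZVP//B3LYP-D3(BJ)/def2-SVP in the gas phase, and for the two ends a reaction energy of 7.5 kcal/mol in electronic energy between the minima at the two ends of the path at ωB97M-V/def2-TZVP//B3LYP-D3(BJ)/def2-SVP in the gas phase.
B: What is the shift against the geometry's own level?
A: By the calculation, going from B3LYP-D3(BJ)/def2-SVP to ωB97M-V/def2-TZVP//B3LYP-D3(BJ)/def2-SVP, in electronic energy in the gas phase, moves the barrier, counted from the minimum at the reactant end of the path, by 0.8 kcal/mol, which counts as about the same.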